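Question: which bonds change when the ketene and the aldehyde of this step react, and how high is the barrier in each setting computed?

The structures of `CO[C:7](C)=[C:6]=O.COC(C[CH:1]=[O:3])OC>>COC(C[C@@H:1]1[C@@:7](C)(OC)[C:6](=O)[O:3]1)OC` put a methoxy group and a methyl group on C7, and C7 is doubly bonded to C6. C6 carries no substituent beyond its own oxygen, to which it is also doubly bonded: it is the carbonyl carbon of the ketene. In the other partner, C1 is the aldehyde carbon, doubly bonded to O3, and it bears one hydrogen and a methylene group. That methylene group leads on to a carbon with two methoxy groups, an acetal centre, separated from C1 by the methylene carbon. The acetal appears unchanged on both sides of the arrow.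

Now set the two sides of the arrow against each other. C7 is joined to C1 in the product, and C6 is joined to O3. Two bonds form in this step, C7-C1 and C6-O3, and none of the bonds marked in the drawing breaks outright. C7-C6 drops to a single bond, and C1-O3 drops to a single bond. The oxygen on C6 stays doubly bonded to it, so C6 ends as the carbonyl carbon of a lactone. The product contains a four-membered ring of three carbons and one oxygen, a beta-lactone, and each partner brings two adjacent atoms into that ring. In the product, the ring runs C1, C7, C6, O3 and back to C1. C7 ends with the methoxy oxygen, the methyl carbon, C6 and C1 as its neighbours, and C1 keeps its hydrogen and its methylene group. Both C1 and C7 are stereocentres as drawn.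

That leaves the height of the barrier to this change.

Each number in a solvent rests on single points at the gas-phase geometries, in electronic energy at B3LYP-D3(BJ)/def2-SVP, and is set against the gas phase; the barrier is counted from the complex of the two partners; up to 0.5 kcal/mol counts as about the same.

The calculation gives this step a barrier of 24.0 kcal/mol in the gas phase.

For acetonitrile, the conductor-like model lowers the barrier by 0.7 kcal/mol; SMD lowers it by 0.9 kcal/mol.

For toluene, the conductor-like model lowers the barrier by 0.4 kcal/mol; SMD lowers it by 0.5 kcal/mol: both count as about the same as in the gas phase.

Between the two solvents in the conductor-like model the barrier differs by 0.3 kcal/mol, which counts as about the same.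

By charge is meant the IAO charge.

The labelled atoms are C7 and C6 of the ketene and C1 and O3 of the aldehyde, where C7-C1 and C6-O3 form and where C7-C6 and C1-O3 drop to single bonds.

The labelled atoms bear 0.14 e more charge, whatever its sign, at the transition state than at the reactant end of the path.

Take 100 steps computed alike whose labelled atoms bear over 0.10 e more charge, signs aside, at the transition state: acetonitrile in the conductor-like model lowers the barrier in 62 of them, leaves it about the same in 21 and raises it in 17; this step is among the 62 with the lower barrier; in SMD acetonitrile lowers this step's barrier.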